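`FC(F)(F)/C=C(C(F)(F)F)/[CH:1]=[CH:2]\[CH:6]=[CH:5]/[CH3:8]`

Trust only what is drawn, to begin with. C8 is a methyl carbon at one end of a chain, and it carries H8. C1, at the other end, bears one hydrogen and sits next to a carbon that holds a trifluoromethyl group and a double bond to a carbon with a second trifluoromethyl group. Between C1 and C8 lie C2, C6 and C5, with C2-C1 and C5-C6 drawn double. The reaction as drawn is `FC(F)(F)/C=C(C(F)(F)F)/[CH:1]=[CH:2]\[CH:6]=[CH:5]/[CH3:8]>>FC(F)(F)/C=C(\C(F)(F)F)[CH2:1]/[CH:2]=[CH:6]\[CH:5]=[CH2:8]`. H8-C8 breaks and H8-C1 forms. C8-C5 rises to a double bond, C6-C2 rises to a double bond, C5-C6 drops to a single bond and C2-C1 drops to a single bond.

As drawn, from left to right, this step is a [1,5]-sigmatropic hydrogen shift.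

What would a forecast from the structures alone say? The forecaster reasoned that a cyclic process of this kind would couple the two changes at H8 into a single event. It expected H8-C8 and H8-C1 to change together. It also expected one stage, one transition state and no intermediate. The forecaster judged that the hydrogen bridging C8 and C1 would give a central transition state. The forecaster reasoned that C1 would lose its conjugation with the fluorinated alkene, and that the trifluoromethyl groups should push the barrier up.

Now the calculation, and first its terms. The level is B3LYP-D3(BJ)/def2-SVP in the gas phase and the energies are given in electronic energy, unless something else is named; a barrier is counted from the minimum at the reactant end of the path. Throughout, by bond order is meant the Wiberg bond order in the IAO basis.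

Start with H8: how near is it to C1, and how firmly does it sit on C8, at the opening of the stretch? 1% into the stretch of the path in which the bonds change, the electronic energy at B3LYP-D3(BJ)/def2-SVP in the gas phase stands at 16.1 kcal/mol above the minimum at the reactant end of the path; H8-C1 is 2.10 Å long (bond order 0.04), H8-C8 is 1.11 Å long (0.90).

And the transition state, where does it lie on that stretch? The transition state lies at 53% of the stretch of the path in which the bonds change. On the place of this transition state, the blind forecast that the transition state would be central holds: judged by how far the bond changes have come at the transition state, 49% on average (under 40% early, over 60% late), the transition state is central; the per cent of the stretch says where it lies on the way, which is another measure.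

Does H8-C8 run ahead of H8-C1 there? At the transition state, H8-C8 and H8-C1 are about equally far along. H8-C8 reaches half of its change at 52% of the stretch of the path in which the bonds change, and H8-C1 reaches half of its change at 54% of that stretch. As for the sequence, the blind forecast that the two bonds would change together along the path holds: along the path H8-C8 and H8-C1 change together. The forecast that the path would run in one stage holds: along the path the bonds change in one stage.

What does it cost to bring H8 to that saddle point between C8 and C1? The calculation gives a barrier of 38.2 kcal/mol in electronic energy above the minimum at the reactant end of the path at ωB97M-V/def2-TZVP//B3LYP-D3(BJ)/def2-SVP in the gas phase. Beside that stands a barrier of 35.2 kcal/mol in electronic energy above the minimum at the reactant end of the path at B3LYP-D3(BJ)/def2-SVP in the gas phase. The blind forecast of 38.0 kcal/mol for the barrier in electronic energy above the minimum at the reactant end of the path at B3LYP-D3(BJ)/def2-SVP in the gas phase was 2.8 kcal/mol too high.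

Past the transition state, how far has H8 moved from C8? 74% into the stretch of the path in which the bonds change, the electronic energy at B3LYP-D3(BJ)/def2-SVP in the gas phase stands at 25.4 kcal/mol above the minimum at the reactant end of the path; H8-C1 is 1.15 Å long (bond order 0.77), H8-C8 is 1.78 Å long (0.13).

At 74% of that stretch the path is not yet at its end: the energy there lies 21.2 kcal/mol above the minimum at the product end of the path. The whole step carries a reaction energy in electronic energy between the minima at the two ends of the path at B3LYP-D3(BJ)/def2-SVP in the gas phase that comes to 4.2 kcal/mol.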